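`CCC/[C:4](C)=[S+:7]/[O-:9].FC(F)(F)[C:8]#[CH:5]>>CCC[C@@:4]1(C)[S:7][O:9][CH:5]=[C:8]1C(F)(F)F`

`CCC/[C:4](C)=[S+:7]/[O-:9].OC[C:8]#[CH:5]>>CCC[C@:4]1(C)[S:7][O:9][CH:5]=[C:8]1CO`

Read from left to right, both reactions drawn here are of one class: each is a 1,3-dipolar cycloaddition of a sulfine (a thiocarbonyl oxide) to an alkyne.

One group separates the two drawings: the substituent on C8 of the alkyne. The trifluoromethyl member has a trifluoromethyl group there, and the hydroxymethyl member has a hydroxymethyl group, a methylene carbon bearing a hydroxyl. The sulfine partner is the same molecule in both. Its C4 carries a methyl and a propyl group and is double-bonded to S7; S7 is formally positive and carries O9, which is formally negative. The three atoms C4, S7 and O9 are the dipole. The alkyne is terminal: C5 bears the hydrogen and C8 bears the varied group. In each reaction two new bonds form, C4-C8 and O9-C5. C4-S7 drops to a single bond, and C8-C5 drops to a double bond. The varied group therefore sits directly on a reacting atom: C8 is the carbon that takes the new bond to C4. Each product is a five-membered ring running C4, S7, O9, C5, C8, with the formal charges gone. C4 is now a saturated ring carbon holding the methyl and the propyl group, C5 keeps its hydrogen, and C8 keeps the varied group.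

Both kinds of energy are computed on one set of geometries, optimised at B3LYP-D3(BJ)/def2-SVP, with the harmonic frequencies from there; the barriers are given at B3LYP-D3(BJ)/def2-SVP, in the gas phase, all of them; the zero of both barriers is the separated molecules; two barriers that lie 1.0 kcal/mol or less apart count as too close to call; a zero-point-corrected energy holds the electronic energy and the zero-point energy of the harmonic vibrations.

In electronic energy the calculation gives 9.0 kcal/mol for the trifluoromethyl member and 15.2 kcal/mol for the hydroxymethyl member: the trifluoromethyl member has the lower barrier, by 6.2 kcal/mol.

In the zero-point-corrected energy the barrier is 10.0 kcal/mol for the trifluoromethyl member and 16.3 kcal/mol for the hydroxymethyl member; between the two lies a gap of 6.3 kcal/mol, the trifluoromethyl member being the lower.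

From electronic energy to the zero-point-corrected energy the trifluoromethyl member's barrier moves by +1.0 kcal/mol and the hydroxymethyl member's by +1.1 kcal/mol; the hydroxymethyl member's barrier less the trifluoromethyl member's makes a gap of +6.2 kcal/mol before the change and of +6.3 kcal/mol after, a move of 0.1 kcal/mol.

For the 613 pairs counted in this class, which 496 reactions make up, a single barrier moves by a median of 1.0 kcal/mol, the gap of a pair by a median of 0.1 kcal/mol, signs left aside; eight of ten gaps stay within 0.3 kcal/mol; of the 310 pairs with a called gap in electronic energy the order is the same in the zero-point-corrected energy for 287, the other way round for none and too close to call for 23; this pair is one of those counted.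

With a further pair of the class in view, the gap in electronic energy carries over to the zero-point-corrected energy as it is, within 0.3 kcal/mol in eight cases of ten; a single barrier is another matter: its median move, 1.0 kcal/mol, is at least twice the gap's, 0.1 kcal/mol; none of these numbers says how accurate the harmonic treatment is.

This pair's own move of the gap, 0.1 kcal/mol, lies within the 0.3 kcal/mol that covers eight cases of ten; the trifluoromethyl member has the lower barrier in electronic energy and in the zero-point-corrected energy alike: the order holds.

How often such an estimate holds was counted on some computed cases of the class; for further cases it may hold less often.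

A basis as small as def2-SVP describes oxidised sulfur poorly. B3LYP-D3(BJ)/def2-SVP puts the electronic barriers too low: on the same geometries ωB97M-V/def2-TZVP gives 19.5 kcal/mol for the trifluoromethyl member and 25.0 kcal/mol for the hydroxymethyl member.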